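Both paths start from the same pair of molecules, `CCOC(=O)[N-:1]/[N+:2](C)=[N:6]/C` and `Cl[C:5]#[CH:8]`. The first is a chain of three nitrogens. N1 carries the ester group and the formal negative charge, N2 carries a methyl group and the formal positive charge, and N6 carries the other methyl group and is double-bonded to N2. The second is a short alkyne: C5 bears the chlorine, C8 bears the hydrogen, and a triple bond joins them.

The shared plan reads straight off the drawings. The two ends of the nitrogen chain, N1 and N6, each take one alkyne carbon, and two new bonds form. The product on either side is a five-membered ring made of N1, N2, N6 and both carbons. On both paths N6-N2 drops to a single bond and C5-C8 drops to a double bond. The reacting atoms form a ring of five atoms at both transition states.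

The fork lies in the pairing of the ends. Path 2 is `CCOC(=O)[N-:1]/[N+:2](C)=[N:6]/C.Cl[C:5]#[CH:8]>>CCOC(=O)[N:1]1[N:2](C)[N:6](C)[C:5](Cl)=[CH:8]1`: N6-C5 forms and N1-C8 forms. In its product, `CCOC(=O)[N:1]1[CH:8]=[C:5](Cl)[N:6](C)[N:2]1C`, the chlorine-bearing carbon sits next to the methyl-bearing N6. Path 1 pairs the ends the other way: N6-C8 forms and N1-C5 forms. In its product, `CCOC(=O)[N:1]1[C:5](Cl)=[CH:8][N:6](C)[N:2]1C`, the chlorine-bearing carbon sits next to N1 and its ester group.

Open questions for this fork. How high is the barrier for each pairing? How evenly do the two new bonds grow on each path? What charge do the alkyne carbons carry on the way up? And how do the two product rings compare?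

Energies come in here. What follows is electronic energy at ωB97M-V/def2-TZVP on geometries from B3LYP-D3(BJ)/def2-SVP in the gas phase wherever nothing else is named, with each barrier counted from the separated molecules. Setting the two pairings side by side, from path 2 to path 1 the barrier in electronic energy above the separated molecules at ωB97M-V/def2-TZVP//B3LYP-D3(BJ)/def2-SVP in the gas phase goes up by 1.5 kcal/mol, from 10.3 kcal/mol to 11.8 kcal/mol. Path 2 is favoured over path 1, of the paths computed.

Now the saddle points themselves. Charges are IAO charges and bond orders are Wiberg bond orders in the IAO basis, at B3LYP-D3(BJ)/def2-SVP. Where on the way from the molecules to the ring do they stand? The transition state is early in both paths. And the overall progress of the reacting centres? The two paths are about the same in the mean share of their change in bond order that the two forming bonds have made, the charge on N6 and the charge on N1, all at the transition state.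

The differences are the part worth keeping. Take the balance between the two new bonds. N1-C8 and N6-C5 are about equally far along at the transition state of path 2. Across the pair of paths, the synchronicity at the transition state of path 1, 0.88, is smaller than that at the transition state of path 2, 1.00.

Next, the two alkyne carbons, with C5 named first each time. On the pairing of path 2 they carry a charge of -0.12 e on C5 at the transition state of path 2 and a charge of -0.21 e on C8. On the pairing of path 1 they carry a charge of -0.11 e on C5 at the transition state of path 1 and a charge of -0.22 e on C8.

Then the two rings at the far end, which differ only in where the chlorine stands. Between them, the reaction energy in electronic energy between the separate, relaxed molecules of the two sides at ωB97M-V/def2-TZVP//B3LYP-D3(BJ)/def2-SVP in the gas phase on path 1, -65.1 kcal/mol, is higher than that on path 2, -68.4 kcal/mol.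

Finally, a second look at the two barriers: the barrier in electronic energy above the separated molecules at B3LYP-D3(BJ)/def2-SVP in the gas phase on path 1, 6.5 kcal/mol, is higher than that on path 2, 4.8 kcal/mol.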